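The 4-chlorophenyl member, as drawn: `C[N+:9]([B-:8](F)(F)[CH2:4][C:1](c1ccc(Cl)cc1)=[CH2:7])=[CH2:2]>>C[N:9]([B:8](F)F)[CH2:2][CH2:7][C:1](c1ccc(Cl)cc1)=[CH2:4]`. The 2-furyl member, as drawn: `C[N+:9]([B-:8](F)(F)[CH2:4][C:1](c1ccco1)=[CH2:7])=[CH2:2]>>C[N:9]([B:8](F)F)[CH2:2][CH2:7][C:1](c1ccco1)=[CH2:4]`. The pair shown is made of two reactions of a single class: each time, from left to right as drawn, a transfer of the allyl group from boron to the imine carbon within the adduct of an allylborane with an imine, over a ring of six, giving an aminoborane.

Same in both members: the labelled atoms and every change of bond, told once here. Left-hand side: one molecule with a positive formal charge on N9 and a negative one on B8. N9 carries a methyl group, a double bond to the methylene carbon C2 and a single bond to B8. B8 carries two fluorines and the methylene carbon C4. C4 is bonded to C1, and C1 is double-bonded to the terminal methylene carbon C7.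

Right-hand side: one molecule with no formal charges. A chain runs from N9 through C2 and C7 to C1, C4 is now the terminal methylene carbon on C1, and B8 has three neighbours, the two fluorines and N9.

New on the right: the C7-C2 bond. Gone: the C4-B8 bond. C1-C4 rises to a double bond. C7-C1 drops to a single bond. N9-C2 drops to a single bond.

The one changed group is the group on C1, on both sides of each reaction, and C1 is itself an atom whose bonds change. In the 4-chlorophenyl member, C1 holds a six-membered carbon ring, with chlorine further off on the ring carbon opposite the point of attachment. In the 2-furyl member, C1 holds a five-membered ring through the carbon next to the ring oxygen.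

The four numbers rest on the structures optimised at B3LYP-D3(BJ)/def2-SVP; what is compared throughout is the electronic reaction energy in the gas phase; lower means further towards the negative; at 1.0 kcal/mol or less apart, two reaction energies are too close to call; right-hand side less left-hand side, taken between the reactant and the product, each at its lowest located minimum: that is either member's reaction energy.

At B3LYP-D3(BJ)/def2-SVP the 4-chlorophenyl member shows a reaction energy of -24.4 kcal/mol, the 2-furyl member one of -23.4 kcal/mol, 1.0 kcal/mol from each other: no lower member is named.

Taken at B3LYP-D3(BJ)/def2-TZVP, the reaction energy is -23.6 kcal/mol in the 4-chlorophenyl member's case and -22.2 kcal/mol in the 2-furyl member's: the 4-chlorophenyl member is lower in reaction energy by 1.4 kcal/mol.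

The 2-furyl member's reaction energy less the 4-chlorophenyl member's equals the energy of an exchange on paper, in which the 2-furyl member's reaction runs forwards and the 4-chlorophenyl member's backwards.

The shifts from B3LYP-D3(BJ)/def2-SVP to B3LYP-D3(BJ)/def2-TZVP are +0.8 kcal/mol (the 4-chlorophenyl member) and +1.2 kcal/mol (the 2-furyl member); with its sign, the difference is +1.0 kcal/mol before and +1.4 kcal/mol after the change, 0.4 kcal/mol apart.

In this class, where 182 pairs of 134 reactions are counted, by size, reaction energies shift by 0.9 kcal/mol in the median and differences change by 0.4 kcal/mol; eight in ten differences change by no more than 0.8 kcal/mol; a lower member is named at B3LYP-D3(BJ)/def2-SVP in 102 pairs; at B3LYP-D3(BJ)/def2-TZVP that member stays lower in 90, gives way in none, and the call is too close in 12; this pair was itself counted for the class.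

For a pair of the class that was not counted, the difference at B3LYP-D3(BJ)/def2-SVP is kept as the estimate at B3LYP-D3(BJ)/def2-TZVP, with 0.8 kcal/mol either way covering eight cases out of ten; of the 102 ranked pairs the ranking survives in 90; a difference changes by 0.4 kcal/mol in the median, a reaction energy on its own shifts by 0.9 kcal/mol: at least twice as much; the counts compare one setting with the other and give no verdict on either level.

Held against that rule, this pair's difference changes by 0.4 kcal/mol, within the rule's 0.8 kcal/mol; and a ranking is possible at B3LYP-D3(BJ)/def2-TZVP (the 4-chlorophenyl member lower) but not at B3LYP-D3(BJ)/def2-SVP.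

How often such an estimate holds was counted on some computed cases of the class; for further cases it may hold less often.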